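`C/[N:9]=[C:4](\O)[CH2:3][N:8]=O`

The ring of four reacting atoms at the saddle point, C3, C4, N9 and N8, belongs to the step `C/[N:9]=[C:4](\O)[CH2:3][N:8]=O>>C[N:9]([N:8]=O)[C:4](O)=[CH2:3]`. This step is classed by the bonds that change in it: a nitrogen-nitrogen bond forms, a carbon-nitrogen bond breaks, a carbon-carbon single bond becomes a double bond and a carbon-nitrogen double bond becomes a single bond; the other members are steps that start from one molecule, taken from a public data set and computed anew, that share this pattern. The class takes in which changing bonds share an atom and leaves out all else in a structure; in size the members go up to 9 non-hydrogen atoms.

The reactant is an open chain with seven non-hydrogen atoms. At its centre stands C4, which carries a hydroxyl group, a double bond to N9 and a single bond to C3. N9 bears a methyl group beside that double bond. C3 is a carbon with two hydrogens, and its remaining bond goes to N8. N8 is the nitrogen of a nitroso group: it has a double bond to its oxygen and a single bond to C3. The two nitrogens are three bonds apart in the reactant, along the chain through C3 and C4, and no bond joins them directly. Each of the four reacting atoms stands in two of the changing bonds. The C3-N8 bond breaks, and the new bond N8-N9 forms. C4-N9 drops to a single bond, and C3-C4 rises to a double bond. In the product, N9 bears the nitroso group beside its methyl group and C4, and C3 is a methylene end, doubly bonded to C4, the carbon with the hydroxyl group.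

In this class one molecule passes through the saddle point; its barriers here are measured from the minimum at the reactant end of the path, at B3LYP-D3(BJ)/def2-SVP, on that level's own geometries and harmonic frequencies, the gas ideal at 1 atm, 298.15 K. Three terms lead from the electronic barrier to the free energy of activation: zero-point energy, thermal enthalpy, and minus the temperature times the entropy, each as a change. This step has an electronic barrier of 28.3 kcal/mol; in free energy it stands at 28.4 kcal/mol: a correction of +0.1 kcal/mol. +1.8 kcal/mol is the entropy term by itself: translation and nearly all rotation of the single molecule carry through to the saddle point unchanged. 56 steps of the class are counted: their median correction is -1.5 kcal/mol, and four of five run from -2.5 kcal/mol to -0.6 kcal/mol; this step's correction lies over that range. With 1.5 kcal/mol taken off, the electronic barrier met the barrier in free energy within 1.0 kcal/mol in at least four of five counted steps; the same serves for a further step of the class. For this step the median correction gives 26.8 kcal/mol, the computed barrier 28.4 kcal/mol: a gap of 1.6 kcal/mol, outside the margin.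

How often such an estimate holds was counted on some computed cases of the class; for further cases it may hold less often.

This step's electronic barrier is better taken from ωB97M-V/def2-TZVP, which on the same geometries gives 37.4 kcal/mol.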